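The bonds to be made and broken in `C[N:5](C)[C:7][CH3:6]>>C[N:5](C)[CH:7]=[CH2:6]` are H6-C6, which breaks, and H6-C7, which forms. In the reactant, C7 carries two neighbours, N5 with its two methyl groups and C6, and it bears no hydrogen; C6 bears three, H6 among them. In the product, C7 bears the former H6, C6 is a methylene end, and C6-C7 rises to a double bond. The step drawn here, read from left to right, is a 1,2-shift of hydrogen in a singlet carbene.

The discussion here is confined to one saddle point and to the several numbers that can be quoted for its height. How high does that saddle point stand? From which starting point is the height counted, and what does a second starting point give? What becomes of the number when the same geometries are taken to other levels of theory? Where does the step lead?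

A number for the barrier needs a convention. Energies are given in electronic energy at ωB97M-V/def2-TZVP//B3LYP-D3(BJ)/def2-SVP in the gas phase, unless something else is named, and a barrier is counted from the reactant at its lowest located minimum. The calculation assigns the transfer of H6 from C6 to C7 a 31.0 kcal/mol barrier in electronic energy above the reactant at its lowest located minimum at ωB97M-V/def2-TZVP//B3LYP-D3(BJ)/def2-SVP in the gas phase.

The starting point deserves a separate word. One molecule reacts here, so separated partners play no part in the count. A second count of the same saddle point carries a 31.1 kcal/mol barrier in electronic energy above the minimum at the reactant end of the path at ωB97M-V/def2-TZVP//B3LYP-D3(BJ)/def2-SVP in the gas phase.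

The level of theory is the second thing varied in the calculation, with the structures left in place. With the saddle point and the minima on both sides kept as optimised at B3LYP-D3(BJ)/def2-SVP, the barrier in electronic energy above the reactant at its lowest located minimum in the gas phase comes to 29.5 kcal/mol at B3LYP-D3(BJ)/def2-SVP, 32.8 kcal/mol at B3LYP-D3(BJ)/6-31G(d), 31.2 kcal/mol at B3LYP-D3(BJ)/def2-TZVP and 31.0 kcal/mol at ωB97M-V/def2-TZVP. Two of these figures can also be read as shifts against the level of the geometry. Set against B3LYP-D3(BJ)/def2-SVP, B3LYP-D3(BJ)/6-31G(d)//B3LYP-D3(BJ)/def2-SVP raises the barrier, counted from the reactant at its lowest located minimum, by 3.3 kcal/mol, both in electronic energy in the gas phase. The other shift uses the same reference. Set against B3LYP-D3(BJ)/def2-SVP, B3LYP-D3(BJ)/def2-TZVP//B3LYP-D3(BJ)/def2-SVP raises the barrier, counted from the reactant at its lowest located minimum, by 1.7 kcal/mol, both in electronic energy in the gas phase. These figures describe one saddle point on fixed geometries, and this discussion passes no judgement among the levels.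

The end of the path remains. The step ends with a reaction energy of -31.4 kcal/mol in electronic energy between the minima at the two ends of the path at ωB97M-V/def2-TZVP//B3LYP-D3(BJ)/def2-SVP in the gas phase. The path also carries a reaction energy of -34.1 kcal/mol in electronic energy between the minima at the two ends of the path at B3LYP-D3(BJ)/def2-SVP in the gas phase.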